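`[CH:8]#[N+:3][O-:7].CC(C)N(C)[C:2]#[N:6]>>CC(C)N(C)[c:2]1[o:7][n:3][cH:8][n:6]1`

`C=C[C:8]#[N+:3][O-:7].CC(C)N(C)[C:2]#[N:6]>>C=C[c:8]1[n:3][o:7][c:2](N(C)C(C)C)[n:6]1`

Each of the two reactions drawn here, read from left to right, is a 1,3-dipolar cycloaddition of a nitrile oxide to a cyano group.

The hydrogen member and the vinyl member share one partner, a cyanamide: an amine nitrogen carrying a methyl group and an isopropyl group, bonded to the cyano carbon C2, which is triply bonded to N6. The amine nitrogen and its two groups stand outside the reacting atoms. The other partner in each member is a nitrile oxide, a chain of three atoms with C8 triply bonded to N3 and N3 singly bonded to O7; N3 carries the formal positive charge and O7 the formal negative one. In both members two new bonds form, C8-N6 at one end of the chain and O7-C2 at the other, and these close a ring of five atoms: C2, O7, N3, C8, N6. No bond breaks outright: as drawn, C8-N3 goes from triple to double, and so does N6-C2. The one group that differs sits directly on C8, an atom that gains a bond: a hydrogen in the hydrogen member, a vinyl group in the vinyl member. Each product is a neutral oxadiazole ring with the amine nitrogen on C2 and that same hydrogen or vinyl group on C8.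

Gaps of 1.0 kcal/mol or less are left uncalled; both levels are asked on one set of geometries, optimised at B3LYP-D3(BJ)/def2-SVP; for either member a barrier is the height above the separated molecules; the kind of energy and the medium stay the same throughout: electronic energy, in the gas phase.

The hydrogen member comes to a barrier of 10.4 kcal/mol at B3LYP-D3(BJ)/def2-SVP, the vinyl member to one of 6.8 kcal/mol; the gap is 3.6 kcal/mol, and the lower barrier is the vinyl member's.

At B3LYP-D3(BJ)/def2-TZVP the barrier is 12.9 kcal/mol for the hydrogen member and 10.2 kcal/mol for the vinyl member; between the two lies a gap of 2.7 kcal/mol, the vinyl member being the lower.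

The hydrogen member's barrier moves by +2.5 kcal/mol from B3LYP-D3(BJ)/def2-SVP to B3LYP-D3(BJ)/def2-TZVP, the vinyl member's by +3.4 kcal/mol; with its sign, as the vinyl member's barrier less the hydrogen member's, the gap reads -3.6 kcal/mol and then -2.7 kcal/mol: a move of 0.9 kcal/mol.

Among 60 counted pairs that 45 reactions of the class form, a gap moves by 0.3 kcal/mol in the median where a barrier moves by 2.6 kcal/mol (sizes alone), and by 0.6 kcal/mol or less in eight pairs of ten; counted over the 44 pairs whose gap is called at B3LYP-D3(BJ)/def2-SVP: the same order at B3LYP-D3(BJ)/def2-TZVP in 41, the other order in none, too close to call in 3; this pair is among those counted.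

For a further pair of this class, what the gap is at B3LYP-D3(BJ)/def2-SVP serves as the estimate at B3LYP-D3(BJ)/def2-TZVP, and 0.6 kcal/mol is what eight of ten keep within; the barriers themselves move at least twice as far: 2.6 kcal/mol in the median against 0.3 kcal/mol; these numbers leave aside how near either level comes to the truth.

For this pair the gap's move is 0.9 kcal/mol: beyond the 0.6 kcal/mol of eight in ten; the pair's order holds: the vinyl member has the lower barrier at B3LYP-D3(BJ)/def2-SVP and at B3LYP-D3(BJ)/def2-TZVP.

How often such an estimate holds was counted on some computed cases of the class; for further cases it may hold less often.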